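The forecaster's first thought, on seeing the two molecules side by side, is of a closed loop of reacting atoms. The forecaster pictured the hydrogen and the hydroxyl group passing across in one go, and it thought that no ionic species would appear on the way. Let us put the structures on the board ourselves. The reaction is `O=[C:2]([OH:8])[CH3:7].CC[C:4](C)=[CH2:1]>>O=[C:2]=[CH2:7].CC[C:4](C)([OH:8])[CH3:1]`, and partner A is `[CH3:7][C:2](=O)[OH:8]`, which bears C2, H7, C7 and O8, and partner B is `[CH2:1]=[C:4](C)CC`, which bears C1 and C4. Reading the drawing, C1-H7 forms and C4-O8 forms, while C7-H7 breaks and C2-O8 breaks. The reacting atoms make a ring of six atoms at the transition state.

Now the rest of the forecast. The forecaster reasoned that the products would cost a great deal of energy, since a cumulene is made and the carbon-oxygen single bond of the acid is given up. From an energy-demanding step it expected a transition state that would look like the products. The forecaster argued that the travelling hydrogen should sit closer to its destination than to its origin. It thought the methyl hydrogens of the acid only weakly acidic, so the breaking bond to hydrogen should be quite stretched. The barrier, it guessed, would be very high.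

We turn to the optimised saddle point and begin with the hydrogen. On its way to the alkene terminus we find C1-H7 measuring 1.16 Å at the transition state, beside C1-H7 measuring 1.10 Å at the product end of the path. For this new bond to hydrogen, the blind forecast of 1.30 Å for C1-H7 at the transition state is 0.14 Å longer than the calculated value and counts as a hit. At the other side of the hydrogen, the methyl carbon starts with C7-H7 measuring 1.10 Å at the reactant end of the path, and the saddle point has C7-H7 measuring 1.94 Å at the transition state. The forecast of 1.45 Å for C7-H7 is 0.49 Å shorter than the calculated value.

The oxygen end of the ring comes next. The calculation places C4-O8 measuring 2.01 Å and C2-O8 measuring 1.49 Å.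

How far has each bond come? A word on definitions before we answer: the charges are IAO charges and the bond orders are of Wiberg's kind, in the IAO basis, at B3LYP-D3(BJ)/def2-SVP. For the hydrogen transfer, C1-H7 has made 80% of its change in bond order at the transition state, and C7-H7 has made 86% of its change in bond order. For the oxygen transfer, C4-O8 has made 40% of its change in bond order, and C2-O8 has made 26% of its change in bond order. Along the whole path, along the path C7-H7 and C1-H7 change together, and along the path C1-H7 changes before C4-O8. Averaging over the ring, on average the four forming and breaking bonds stand at 58% of their change in bond order at the transition state. On where that puts the saddle point, the blind forecast that the transition state would be late does not hold: the transition state is central.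

We also want to see what the two molecules pay to reach this geometry, and for that we need the energy convention: the level is ωB97M-V/def2-TZVP//B3LYP-D3(BJ)/def2-SVP in the gas phase and the energies are given in electronic energy, unless something else is named; a barrier is counted from the complex of the two partners. Splitting the saddle point into its two fragments, we see that the electronic distortion energy of partner B at B3LYP-D3(BJ)/def2-SVP in the gas phase, 25.4 kcal/mol, is smaller than that of partner A, 91.8 kcal/mol. Set against these costs stands an electronic interaction energy of -64.5 kcal/mol between the two distorted partners at the transition state at B3LYP-D3(BJ)/def2-SVP in the gas phase.

What about the ends of the path? The computed profile has a 20.0 kcal/mol reaction energy in electronic energy between the minima at the two ends of the path at ωB97M-V/def2-TZVP//B3LYP-D3(BJ)/def2-SVP in the gas phase.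

That leaves the height of the climb. The computed value is a barrier of 63.6 kcal/mol in electronic energy above the complex of the two partners at ωB97M-V/def2-TZVP//B3LYP-D3(BJ)/def2-SVP in the gas phase. Against this number, the blind forecast of 55.0 kcal/mol for the barrier in electronic energy above the complex of the two partners at ωB97M-V/def2-TZVP//B3LYP-D3(BJ)/def2-SVP in the gas phase lies 8.6 kcal/mol under the calculated value.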